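`Br[C:1]1=[C:6](c2ccccc2)[C@H:8]2CC[C@@H:7]1[C:2]2=[O:4]`

The question is which bonds of the ketone below change when it splits into two molecules, and what the calculation makes of the two sides of that step. A bromine atom sits on C1 and a phenyl group on C6, and these two carbons share the carbon-carbon double bond of the reactant. C7 stands next to C1 and C8 next to C6. The carbonyl carbon C2, double-bonded to O4, is joined to both C7 and C8, and each of these two carbons carries one hydrogen.

The step is `Br[C:1]1=[C:6](c2ccccc2)[C@H:8]2CC[C@@H:7]1[C:2]2=[O:4]>>[O+:4]#[C-:2].Br[C:1]1=[CH:7]CC[CH:8]=[C:6]1c1ccccc1`.

The step drawn here, read from left to right, is a cheletropic loss of carbon monoxide from a cyclic ketone to a diene.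

On the left stands one molecule, a bicyclic ketone: a six-membered carbon ring spanned by a one-carbon carbonyl bridge. On the right stand two molecules, carbon monoxide and a cyclohexadiene. Two bonds break, C7-C2 and C8-C2, and these release the bridge as carbon monoxide. No pair of atoms that is unbonded on the left is bonded on the right. The other changes lie between atoms that are already joined. C7-C1 rises to a double bond, C6-C8 rises to a double bond, and C1-C6 drops to a single bond. C2-O4, a double bond in the ketone, is drawn as a triple bond in carbon monoxide, with a formal negative charge on C2 and a formal positive charge on O4. In the cyclohexadiene, C7 and C8 are the outer carbons of the diene unit, and C1 and C6 are its inner carbons, which places the bromine atom and the phenyl group on the inner pair.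

The two reaction energies told here are taken between the separate, relaxed molecules of the two sides, as the product side's energy less the reactant side's; the geometries, the harmonic frequencies and the energies all come from one level, B3LYP-D3(BJ)/def2-SVP in the gas phase; the class is one in which one molecule becomes two; 298.15 K, every species an ideal gas at 1 atm. The electronic reaction energy of this step, 14.0 kcal/mol, becomes -1.2 kcal/mol in free energy: the correction amounts to -15.2 kcal/mol. By itself the entropy term is -12.3 kcal/mol: each of the two products has translation and rotation of its own, where the one reactant had a single share; zero-point energy and thermal enthalpy make up the other -2.9 kcal/mol of the correction. Over all 8,144 computed steps in which one molecule becomes two, whatever their class, none larger than 24 non-hydrogen atoms, the correction has a median of -15.1 kcal/mol, and four in five lie between -17.1 kcal/mol and -13.3 kcal/mol; for a similar step of a class not counted here: take 15.1 kcal/mol off its electronic reaction energy; margin 2.0 kcal/mol. The margin is too narrow for some kinds of splitting, though, which take off about 18 kcal/mol. For the 454 steps counted in this class alone the correction has a median of -14.8 kcal/mol and spans -15.3 kcal/mol to -14.1 kcal/mol in four cases of five; this step lies inside that range. The reaction energy in free energy of a further step of this class is estimated by its electronic reaction energy less 14.8 kcal/mol, the margin being 0.7 kcal/mol (how far that range reaches from its median); the two margins come from how far the corrections scatter; the error of the level itself is in neither. For this step the coarser estimate is -1.1 kcal/mol, the computed value -1.2 kcal/mol: 0.1 kcal/mol away, inside the coarser rule's margin of 2.0 kcal/mol. The class's rule yields 14.0 kcal/mol less 14.8 kcal/mol, that is -0.8 kcal/mol, and leaves 0.4 kcal/mol to the computed -1.2 kcal/mol: inside the class's margin of 0.7 kcal/mol; on this step the rule by the count of molecules is the closer of the two.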